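Let us begin with the frontier orbitals of the two molecules on the board, which meet as `CC(=O)[C:3](C)=[N+:2]=[N-:5].C/[N:9]=[CH:8]/CCC#N>>CC(=O)[C@@:3]1(C)[N:2]=[N:5][N:9](C)[C@H:8]1CCC#N`. Partner A is `CC(=O)[C:3](C)=[N+:2]=[N-:5]`, which bears N2, C3 and N5, and partner B is `C/[N:9]=[CH:8]/CCC#N`, which bears C8 and N9. For partner A the calculation places the HOMO of partner A at -6.5 eV at B3LYP-D3(BJ)/def2-SVP and the LUMO of partner A at -2.0 eV at B3LYP-D3(BJ)/def2-SVP. Partner B has the HOMO of partner B at -7.1 eV at B3LYP-D3(BJ)/def2-SVP and the LUMO of partner B at -0.5 eV at B3LYP-D3(BJ)/def2-SVP. Which pairing of a filled orbital with an empty one has the narrower gap? The gap from the HOMO of partner A to the LUMO of partner B at B3LYP-D3(BJ)/def2-SVP, 6.0 eV, is larger than the gap from the HOMO of partner B to the LUMO of partner A at B3LYP-D3(BJ)/def2-SVP, 5.1 eV.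

As drawn, from left to right, this step is a 1,3-dipolar cycloaddition of a diazo compound to an imine.

Now let us read the drawing atom by atom. C3 carries a methyl group and the carbonyl group of a ketone. N2 is bonded to C3 and to N5, with the formal positive charge on N2 and the formal negative charge on the terminal N5. On the other molecule, C8 carries one hydrogen and a chain of two methylene groups that ends in a cyano group, while N9 carries a methyl group. Two bonds form: C3-C8 and N5-N9. C3-N2 drops to a single bond, and C8-N9 drops to a single bond. No bond breaks as drawn. The product holds a five-membered ring made of C3, N2, N5, N9 and C8.

What does the saddle point look like? The reacting atoms form a ring of five atoms there, and the carbonyl group on C3 is s-trans, with its oxygen on the side of its bond to C3 away from the double bond C3-N2. The optimised structure has 2.09 Å for C3-C8 and 2.06 Å for N5-N9 at the transition state. The finished ring has a C3-C8 distance of 1.56 Å at the product end of the path and an N5-N9 distance of 1.37 Å.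

The bond orders are of Wiberg's kind, in the IAO basis and the charges are IAO charges, at B3LYP-D3(BJ)/def2-SVP. How far has each new bond come? The saddle point carries a bond order of 0.45 for C3-C8 at the transition state and a bond order of 0.39 for N5-N9. C3-C8 has made 48% of its change in bond order, and N5-N9 has made 34% of its change in bond order. On average the two forming bonds stand at 41% of their change in bond order, and the saddle point is central. What has become of the bonds in the two dipole and imine units? Here we read a bond order of 1.12 for C3-N2 at the transition state, a bond order of 1.46 for C8-N9 and a bond order of 2.29 for N2-N5.

How many stages does the path have? The path has a single stage.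

Now we turn to the energies. The level is ωB97M-V/def2-TZVP//B3LYP-D3(BJ)/def2-SVP in the gas phase, the energies are given in electronic energy and a barrier is counted from the complex of the two partners, unless something else is named. How high is the climb? The calculation gives a barrier of 28.0 kcal/mol above the complex of the two partners, in electronic energy at ωB97M-V/def2-TZVP//B3LYP-D3(BJ)/def2-SVP in the gas phase. What does it cost to bend each partner into shape, and what comes back from their contact? The 29.0 kcal/mol of electronic energy to distort partner A, the 15.2 kcal/mol of electronic energy to distort partner B and the electronic interaction energy of -23.5 kcal/mol between them add up to the barrier of 20.7 kcal/mol in electronic energy above the separated molecules at B3LYP-D3(BJ)/def2-SVP in the gas phase. And where does the step end? It ends with a -15.4 kcal/mol reaction energy between the minima at the two ends of the path, in electronic energy at ωB97M-V/def2-TZVP//B3LYP-D3(BJ)/def2-SVP in the gas phase.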